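The forecaster could see the drawn structures, the bonds that change, the level and the medium, and it could see no number of the calculation. The reaction as drawn is `[CH2:7]=[O+:9][O-:6].c1cc([CH:4]=[CH2:1])cs1>>c1cc([C@H:4]2[O:6][O:9][CH2:7][CH2:1]2)cs1`. As drawn, from left to right, this step is a 1,3-dipolar cycloaddition of a carbonyl oxide to an alkene. Partner A is `[CH2:7]=[O+:9][O-:6]`, which bears O6, C7 and O9, and partner B is `[CH2:1]=[CH:4]c1ccsc1`, which bears C1 and C4. Two bonds form, C7-C1 and O6-C4, and the double bonds C7-O9 and C1-C4 each drop to a single bond. The drawn product holds a five-membered ring with two adjacent oxygens. The thiophene ring is bonded to C4 on both sides of the arrow. The transition state on this path has the endo shape.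

From these structures the forecaster reasoned that the dipole would be strongly electrophilic and would have a small frontier gap. Its addition to a conjugated alkene should therefore have a low barrier. The forecaster assumed that the electronic barrier would be small and that association would add an entropic cost to the free energy barrier. The forecaster thought that the carbon-carbon bond between C7 and C1 should be the shorter forming bond at the transition state, because it would be intrinsically stronger. The oxygen-carbon bond to the substituted carbon C4 was expected to stay longer. The forecaster concluded that an exergonic, bond-forming step with long forming bonds should have an early transition state.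

The calculation starts from the orbitals of the separate partners. Partner A has the HOMO of partner A at -6.7 eV at B3LYP-D3(BJ)/def2-SVP and the LUMO of partner A at -2.6 eV at B3LYP-D3(BJ)/def2-SVP. Partner B has the HOMO of partner B at -6.1 eV at B3LYP-D3(BJ)/def2-SVP and the LUMO of partner B at -0.9 eV at B3LYP-D3(BJ)/def2-SVP. Of the two possible pairings, the gap from the HOMO of partner A to the LUMO of partner B at B3LYP-D3(BJ)/def2-SVP, 5.9 eV, is larger than the gap from the HOMO of partner B to the LUMO of partner A at B3LYP-D3(BJ)/def2-SVP, 3.6 eV.

The next question is how high the barrier stands. Throughout what follows, unless something else is named, an energy here is a free energy (harmonic, 1 M) at ωB97M-V/def2-TZVP on geometries from B3LYP-D3(BJ)/def2-SVP in the gas phase, and a barrier is counted from the complex of the two partners. For the passage from the complex to the transition state, the calculation gives a barrier in free energy (harmonic, 1 M) above the complex of the two partners at ωB97M-V/def2-TZVP//B3LYP-D3(BJ)/def2-SVP in the gas phase that comes to 5.5 kcal/mol. The blind forecast of 8.5 kcal/mol for the barrier in free energy (harmonic, 1 M) above the complex of the two partners at ωB97M-V/def2-TZVP//B3LYP-D3(BJ)/def2-SVP in the gas phase came out 3.0 kcal/mol too high. The whole step carries a reaction energy of -56.2 kcal/mol in free energy (harmonic, 1 M) between the minima at the two ends of the path at ωB97M-V/def2-TZVP//B3LYP-D3(BJ)/def2-SVP in the gas phase.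

How long are the forming bonds at the top of the barrier? For the bond between the two carbons, the optimised structures have a C7-C1 distance of 1.53 Å at the product end of the path and a C7-C1 distance of 2.48 Å at the transition state. The forecast of 2.25 Å for C7-C1 came out 0.23 Å too short. The oxygen-carbon bond comes with an O6-C4 distance of 1.44 Å at the product end of the path and an O6-C4 distance of 2.56 Å at the transition state. The forecast of 2.45 Å for O6-C4 came out 0.11 Å too short, which counts as a hit.

Distances alone leave open how much bonding is present, and bond orders address that question. Here, the charges are IAO charges and the bond orders are of Wiberg's kind, in the IAO basis, at B3LYP-D3(BJ)/def2-SVP. The forming bonds show a C7-C1 bond order of 0.20 at the transition state and an O6-C4 bond order of 0.13. The double bonds of the partners show a C7-O9 bond order of 1.45 and a C1-C4 bond order of 1.70. Between the partners, partner B has given up 0.07 e of charge at the transition state, and partner A has taken up 0.07 e of charge at the transition state.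

Where on the path does this structure stand? C7-C1 has covered 19% of the way to its product bond order at the transition state, and O6-C4 has covered 12% of the way to its product bond order. On average the two forming bonds stand at 16% of their change in bond order, with a synchronicity of 0.79 at the transition state. The blind forecast that the transition state would be early holds: the transition state is early.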